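`C[C@:5]1(c2cccc([N+](=O)[O-])c2)[CH2:8][C:1](=O)[O:2]1`

Note to self: start with what sits on the reacting atoms. C5 carries a methyl group and a benzene ring with a nitro group meta to the point of attachment; C8 is a bare methylene between C5 and C1; C1 is a carbonyl carbon with its own exocyclic oxygen; O2 is the ring oxygen, bonded to C5 and C1. Drawn out, the step is `C[C@:5]1(c2cccc([N+](=O)[O-])c2)[CH2:8][C:1](=O)[O:2]1>>C[C:5](c1cccc([N+](=O)[O-])c1)=[O:2].O=[C:1]=[CH2:8]`. The step drawn here, read from left to right, is a [2+2] cycloreversion of a beta-lactone to a ketene and a carbonyl compound. Left side: one molecule, `C[C@:5]1(c2cccc([N+](=O)[O-])c2)[CH2:8][C:1](=O)[O:2]1`, the beta-lactone. Its lactone ring has four members, three carbons and one oxygen. C5 is a stereocentre, drawn with a definite configuration. Right side: two molecules. One, `C[C:5](=[O:2])c1cccc([N+](=O)[O-])c1`, is an aryl methyl ketone, with O2 as its carbonyl oxygen and C5 as its carbonyl carbon, bearing the methyl group and the nitro-substituted benzene ring; C5 has no stereo mark here. The other, `[CH2:8]=[C:1]=O`, is the ketene, with C8 as its methylene end and C1 doubly bonded to both C8 and its oxygen. Gone on the right are two ring bonds: C8-C5 breaks and O2-C1 breaks. They are opposite edges of the ring and share no atom. No pair of atoms gets a bond that it lacked on the left. What is new is a second bond within two existing pairs: C8-C1 rises to a double bond, and C5-O2 rises to a double bond. By reaction energy is meant the difference between the separate, relaxed molecules of the two sides; one set of geometries, optimised at B3LYP-D3(BJ)/def2-SVP, serves both levels; electronic energies in the gas phase are used throughout. At B3LYP/def2-SVP this step's reaction energy is 20.4 kcal/mol; at B3LYP-D3(BJ)/def2-SVP it is 25.6 kcal/mol; the shift is +5.2 kcal/mol. Over 167 counted steps of this class, the shift has its median at +5.4 kcal/mol; +3.8 kcal/mol to +6.6 kcal/mol holds eight of ten; this step is among those counted and lies inside that span. Given a further step of the class, the estimate of the reaction energy at B3LYP-D3(BJ)/def2-SVP is the value at B3LYP/def2-SVP plus 5.4 kcal/mol, allowing 1.6 kcal/mol, as far as that span reaches from the median; that margin is on the change of level alone. For this step the rule yields 20.4 kcal/mol plus 5.4 kcal/mol, that is 25.8 kcal/mol; the calculation at B3LYP-D3(BJ)/def2-SVP has 25.6 kcal/mol, 0.2 kcal/mol away, inside the margin.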